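Notes to self on this step: `C[C:8]1=[C:4](c2ncco2)[C@@H:1]2CC[C@H:3]1[C:6]2=[O:2]>>C[C:8]1=[CH:3]CC[CH:1]=[C:4]1c1ncco1.[C-:6]#[O+:2]`.

C1-C6 and C3-C6 have to break, and no bond between previously unbonded atoms has to be made. Everything else is a change of bond order. Reading the left side: C6 is the carbonyl carbon, and it forms a one-atom bridge between the bridgeheads C1 and C3. The other two bridges are the pair of methylene carbons and the alkene C4-C8. C4 carries the oxazole ring, attached through the ring carbon between its nitrogen and its oxygen, and C8 carries the methyl group. C1 and C3 each hold one hydrogen. So a six-membered ring runs through C1, C4, C8, C3 and the two methylene carbons, and C6 spans it.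

Now take C6 away with O2. C1 and C3 each need a new bond partner, and the neighbours are already in place: C1 is bonded to C4, and C3 is bonded to C8. C1-C4 rises to a double bond. C8-C3 rises to a double bond. The electrons come partly from the breaking bonds to C6 and partly from the alkene, and C4-C8 drops to a single bond. The six-membered ring stays closed, now with two double bonds joined through C4-C8, and the two methylene carbons keep the bonds they had. The oxazole ring stays on C4 and the methyl group on C8. On the departing fragment, C6-O2 rises to a triple bond, drawn with a formal negative charge on C6 and a formal positive charge on O2: carbon monoxide. One molecule goes in, two come out.

How high is the saddle point for this loss of the bridge?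

No structure was relaxed in a solvent: each number there rests on single points at the gas-phase geometries and is set against the gas phase; energies are electronic, at B3LYP-D3(BJ)/def2-SVP, the barrier counted from the minimum at the reactant end of the path; 0.5 kcal/mol or less counts as about the same. For this step the calculation gives a barrier of 36.4 kcal/mol in the gas phase. For acetonitrile, the conductor-like model raises the barrier by 2.0 kcal/mol; SMD raises it by 2.8 kcal/mol. For toluene, the conductor-like model raises the barrier by 1.1 kcal/mol; SMD raises it by 2.0 kcal/mol. In the conductor-like model the barrier comes out 0.9 kcal/mol higher in acetonitrile than in toluene.

Charges are IAO charges. The labelled atoms are the bridgeheads C1 and C3, the alkene carbons C4 and C8, the carbonyl carbon C6 and its oxygen O2, and at them C1-C6 breaks, C3-C6 breaks, C1-C4 rises to a double bond, C8-C3 rises to a double bond, C4-C8 drops to a single bond and C6-O2 rises to a triple bond. The labelled atoms bear 0.46 e less charge, whatever its sign, at the transition state than at the reactant end of the path. In every 100 steps computed alike whose labelled atoms bear over 0.10 e less charge, signs aside, at the transition state, acetonitrile in the conductor-like model lowers the barrier in 31, raises it in 34 and leaves it about the same in 35: this step belongs to the 34 with the higher barrier; in SMD acetonitrile raises this step's barrier.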